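`[BH3-:4][NH3+:9].COc1cccc([C:1](C(F)(F)F)=[O:5])c1>>[BH2:4][NH2:9].COc1cccc([C@@H:1](C(F)(F)F)[OH:5])c1`

`[BH3-:4][NH3+:9].FC(F)(F)[C:1](c1ccncc1)=[O:5]>>[BH2:4][NH2:9].FC(F)(F)[C@H:1](c1ccncc1)[OH:5]`

One class holds both reactions shown: taken from left to right as drawn, either one is a transfer of two hydrogens from an amine borane to a carbonyl group.

Single change between the two structures: the group on C1. The 3-methoxyphenyl member has a benzene ring there, with a methoxy group meta to the ring carbon bonded to C1. The 4-pyridyl member has a pyridine ring there, with the ring nitrogen para to the ring carbon bonded to C1.

Left-hand side of each reaction, two molecules: the amine borane, with a formal negative charge on B4 and a formal positive charge on N9, and a ketone, whose C1 carries the changed group and a trifluoromethyl group and is double-bonded to O5. Right-hand side of each, again two molecules: a neutral compound of B4 and N9, and an alcohol.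

Bonds, the same in both members. New on the right: H9-O5, which makes O5 a hydroxyl oxygen, and H4-C1, which gives C1 its hydrogen. Gone from the right: H9-N9 and B4-H4. C1-O5 drops to a single bond.

Where the changed group sits: directly on C1, one of the atoms whose bonds change, on the left-hand side and on the right-hand side alike. Its ring carbon bonded to C1 is next to that atom. The methoxy group of the one member and the ring nitrogen of the other are further off.

The reaction energies compared are electronic ones, from the single level B3LYP-D3(BJ)/def2-SVP; one definition serves both members: right-hand side less left-hand side, taken between the separate, relaxed molecules of the two sides; the structures of reactants and products were optimised once, in the gas phase, and both media use them; reaction energies are ranked with their signs, the more negative being the lower, and not ranked at 1.0 kcal/mol or less apart.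

The 3-methoxyphenyl member's reaction energy in the gas phase amounts to -23.2 kcal/mol, the 4-pyridyl member's to -25.8 kcal/mol: the 4-pyridyl member is lower in reaction energy by 2.6 kcal/mol.

Taken in a conductor-like polarizable continuum model of acetonitrile, the reaction energy is -14.1 kcal/mol in the 3-methoxyphenyl member's case and -17.2 kcal/mol in the 4-pyridyl member's, so that the 4-pyridyl member lies 3.1 kcal/mol lower.

The 4-pyridyl member's reaction energy less the 3-methoxyphenyl member's equals the energy of an exchange on paper, in which the 4-pyridyl member's reaction runs forwards and the 3-methoxyphenyl member's backwards.

Between the gas phase and the conductor-like model of acetonitrile the shifts in reaction energy are +9.1 kcal/mol for the 3-methoxyphenyl member, +8.6 kcal/mol for the 4-pyridyl member: the difference goes from -2.6 kcal/mol to -3.1 kcal/mol, a change of 0.5 kcal/mol.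

For 271 pairs from 249 reactions of the class, the median shift of a reaction energy is 10.4 kcal/mol in size, the median change of a difference 0.6 kcal/mol; eight in ten differences change by 1.3 kcal/mol or less; 198 pairs can be ranked in the gas phase, and in the conductor-like model of acetonitrile the ranking is unchanged in 183, reversed in 1 and lost, as too close, in 14; this pair was itself counted.

In the case of one more pair from this class, take the difference in the conductor-like model of acetonitrile to be its value in the gas phase: within 1.3 kcal/mol of that value eight times out of ten; the lower member stays the lower in 183 of 198 pairs that can be ranked; single reaction energies are shifted at least twice as much, 10.4 kcal/mol against 0.6 kcal/mol in the median; what is measured is the change of medium, not the error of the continuum model.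

In this pair the difference changes by 0.5 kcal/mol, within the rule's 1.3 kcal/mol; the 4-pyridyl member stays the lower member, in the gas phase and in the conductor-like model of acetonitrile.

How often such an estimate holds was counted on some computed cases of the class; for further cases it may hold less often.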